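Let us put the two structures on the board and ask what the forecaster can see. It sees the reactant `[H]/N=C1\O[CH2:7][C@H:2]2[CH2:3][C@@H:4]12`, the products `[H][H]` and `[NH-]C1=[C:4]2[CH2:3][C@@H:2]2[CH:7]=[O+]1`, and which bonds change. It sees no energy, no distance, no geometry of the saddle point.

We read the drawing ourselves. H4 sits on C4, a carbon of the three-membered ring that also carries the imine carbon. H7 sits on C7, the methylene carbon next to the ring oxygen. C4 and C7 are both bonded to C2. C4-H4 breaks, C7-H7 breaks, and H7-H4 forms. The reacting atoms H4, C4, C2, C7 and H7 make a ring of five atoms. The organic product is drawn with a positive oxygen and a negative nitrogen.

Now the forecast. The forecaster reasoned that nothing in the molecule would help the two hydrogens leave, neither a base nor a metal. It reasoned that two strong bonds from carbon to hydrogen would have to be mostly broken before the new dihydrogen bond could pay anything back. The forecaster held that the charge-separated product would lie very high above the neutral reactant. From both arguments it expected a very costly climb. The forecaster inferred that so demanding a step should have a transition state resembling the product. It therefore expected C4-H4 to be much stretched there, and it expected H7-H4 to stand close to its value in free dihydrogen.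

We turn to the geometry. At the start the calculation gives C4-H4 at 1.09 Å at the reactant end of the path and C7-H7 at 1.10 Å. At the saddle point it gives H7-H4 at 1.02 Å and C4-H4 at 1.55 Å and C7-H7 at 1.66 Å at the transition state, and the finished molecule has H7-H4 at 0.76 Å at the product end of the path. The mode that carries the system over the top has a single imaginary frequency of 1724i cm-1, and of the stretching of the three forming and breaking bonds in the imaginary mode, H7-H4 makes up 52%.

How far have the bonds come? A word on terms: by bond order is meant the Wiberg bond order in the IAO basis, by charge the IAO charge, at B3LYP-D3(BJ)/def2-SVP. The calculation finds that H7-H4 has made 48% of its change in bond order at the transition state, and that C4-H4 has made 54% of its change in bond order. For the remaining bond, C7-H7 has made 58% of its change in bond order. As for the whole set, on average the three forming and breaking bonds stand at 53% of their change in bond order, and the calculation gives a synchronicity of 0.95 at the transition state. On the course of the path, the path runs in one stage, and along the path C4-H4 and H7-H4 change together. The charges on the two hydrogens deserve a look as well: the calculation gives H4 with a charge of 0.07 e at the transition state and H7 with a charge of -0.08 e.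

Now the energies, and the convention for them: energies are given in electronic energy at ωB97M-V/def2-TZVP//B3LYP-D3(BJ)/def2-SVP in the gas phase, unless something else is named, and a barrier is counted from the minimum at the reactant end of the path. For the climb the calculation gives a barrier of 129.7 kcal/mol in electronic energy above the minimum at the reactant end of the path at ωB97M-V/def2-TZVP//B3LYP-D3(BJ)/def2-SVP in the gas phase. For the step as a whole it gives a reaction energy of 94.5 kcal/mol in electronic energy between the minima at the two ends of the path at ωB97M-V/def2-TZVP//B3LYP-D3(BJ)/def2-SVP in the gas phase.

We go through the guesses one by one. On the height: the blind forecast of 115.0 kcal/mol for the barrier in electronic energy above the minimum at the reactant end of the path at ωB97M-V/def2-TZVP//B3LYP-D3(BJ)/def2-SVP in the gas phase came out 14.7 kcal/mol too low. On the new bond between the hydrogens: the blind forecast of 0.92 Å for H7-H4 at the transition state came out 0.10 Å too short, which counts as a hit. On the bond at the three-membered ring: the forecast of 1.55 Å for C4-H4 came out exactly right, which counts as a hit. On the place of the saddle point: the blind forecast that the transition state would be late does not hold: the saddle point is central.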